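`CCC[C:3]#[N+:6][S-:2].CS[CH:5]=[CH2:1]>>CCC[C:3]1=[N:6][S:2][CH2:1][C@@H:5]1SC` is the methylthio member, and `CCC[C:3]#[N+:6][S-:2].CCS[CH:5]=[CH2:1]>>CCC[C:3]1=[N:6][S:2][CH2:1][C@@H:5]1SCC` is the ethylthio member. As drawn, from left to right, either reaction is a 1,3-dipolar cycloaddition of a nitrile sulfide to an alkene.

The single change between the two structures lies on the thioether sulfur of the alkene: in the methylthio member this sulfur bears a methyl group, and in the ethylthio member an ethyl group. Everything else in the starting materials is common to both members. The nitrile sulfide carries a propyl group on C3; C3 is triply bonded to N6, and N6 is bonded to S2, with a formal positive charge on N6 and a formal negative charge on S2. The alkene has a terminal methylene carbon, C1, double-bonded to C5, and C5 carries the thioether sulfur. Two bonds form, C3-C5 and S2-C1, joining the ends of the nitrile sulfide to the two alkene carbons. C5-C1 drops to a single bond, and the C3-N6 triple bond becomes a double bond. The thioether group stands directly on C5, an atom that gains a bond, whereas the methyl or ethyl group is attached to the thioether sulfur, which gains no bond and loses none. Each product contains a five-membered ring of one nitrogen, one sulfur and three carbon atoms. In ring order the atoms are S2, N6, C3, C5 and C1, with the propyl group on C3 and the thioether group on C5.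

Every barrier below is an electronic energy in the gas phase; both levels use one set of geometries, optimised at B3LYP-D3(BJ)/def2-SVP; a barrier means, for both members, the height above the separated molecules; which barrier is the lower is said only for gaps over 1.0 kcal/mol. At B3LYP-D3(BJ)/def2-SVP, the methylthio member has a barrier of 5.6 kcal/mol and the ethylthio member one of 3.4 kcal/mol; between the two lies a gap of 2.2 kcal/mol, the ethylthio member being the lower. At B3LYP-D3(BJ)/def2-TZVP the calculation gives 9.0 kcal/mol for the methylthio member and 7.3 kcal/mol for the ethylthio member, a gap of 1.7 kcal/mol with the ethylthio member as the lower. The change from B3LYP-D3(BJ)/def2-SVP to B3LYP-D3(BJ)/def2-TZVP moves the methylthio member's barrier by +3.4 kcal/mol and the ethylthio member's by +3.9 kcal/mol; the gap between the two, counted as the ethylthio member's barrier less the methylthio member's, changes from -2.2 kcal/mol to -1.7 kcal/mol, by 0.5 kcal/mol. Taking the counted pairs of the class together, 522 pairs of 364 reactions, the same change of level moves a barrier by 2.7 kcal/mol in the median and a pair's gap by 0.4 kcal/mol, sizes without sign; eight of ten gaps move by 0.8 kcal/mol or less; of the 284 pairs whose gap is called at B3LYP-D3(BJ)/def2-SVP, the order at B3LYP-D3(BJ)/def2-TZVP is the same in 254, the reverse in none and too close to call in 30; the count takes in this pair too. When a further pair of the class is taken up, take the gap at B3LYP-D3(BJ)/def2-SVP as the estimate of the gap at B3LYP-D3(BJ)/def2-TZVP, usually to within 0.8 kcal/mol; the barriers themselves move at least twice as far: 2.7 kcal/mol in the median against 0.4 kcal/mol; the 0.8 kcal/mol comes from the spread of the gaps' moves and says nothing of the error of either level. With 0.5 kcal/mol, the move of this pair's gap lies within the allowance of 0.8 kcal/mol; the pair's order holds: the ethylthio member has the lower barrier at B3LYP-D3(BJ)/def2-SVP and at B3LYP-D3(BJ)/def2-TZVP.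

How often such an estimate holds was counted on some computed cases of the class; for further cases it may hold less often.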